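How high is the barrier of the step below, how large is its reaction energy, and how far do these numbers differ from one level of theory to the next?

The step as drawn is `c1ccc([C:2]#[N+:4][S-:6])cc1.C/[CH:3]=[CH:7]/OC(F)(F)F>>C[C@H:3]1[C:2](c2ccccc2)=[N:4][S:6][C@@H:7]1OC(F)(F)F`. On the left, C2 carries the phenyl ring and is triply bonded to N4. N4 carries the positive formal charge and is bonded to S6, which carries the negative one. In the other molecule, C3 carries the methyl group, C7 carries the trifluoromethoxy group through its oxygen, and C3-C7 is the double bond. Two bonds form, C2-C3 and S6-C7. C3-C7 drops to a single bond, and C2-N4 is drawn double on the right. The product holds a five-membered ring. The phenyl ring stays on C2, the methyl group on C3 and the trifluoromethoxy group on C7.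

The step drawn here, read from left to right, is a 1,3-dipolar cycloaddition of a nitrile sulfide to an alkene.

The saddle point of this step and the minima on both sides were optimised at B3LYP-D3(BJ)/def2-SVP. Every other level below is a single point on those geometries. Two questions are open. What do the barrier and the reaction energy come to at each level? And how large is the shift of the barrier against the geometry's own level?

What follows is electronic energy at B3LYP-D3(BJ)/def2-SVP in the gas phase, with each barrier counted from the separated molecules, wherever nothing else is named. The calculation gives the step a barrier of 6.4 kcal/mol above the separated molecules, in electronic energy at B3LYP-D3(BJ)/def2-SVP in the gas phase. Between its two sides stands a reaction energy that comes to -43.4 kcal/mol between the separate, relaxed molecules of the two sides, in electronic energy at B3LYP-D3(BJ)/def2-SVP in the gas phase.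

Now the first of the single points. Here the step shows a barrier of 10.3 kcal/mol above the separated molecules, in electronic energy at M06-2X/6-31G(d)//B3LYP-D3(BJ)/def2-SVP in the gas phase. Its two sides are linked by a reaction energy that comes to -49.1 kcal/mol between the separate, relaxed molecules of the two sides, in electronic energy at M06-2X/6-31G(d)//B3LYP-D3(BJ)/def2-SVP in the gas phase. How large is the shift against the starting number? In electronic energy in the gas phase, the change from B3LYP-D3(BJ)/def2-SVP to M06-2X/6-31G(d)//B3LYP-D3(BJ)/def2-SVP raises the barrier, counted from the separated molecules, by 3.9 kcal/mol.

Which numbers come with the change of basis set from M06-2X/6-31G(d) to M06-2X/def2-TZVP? The computed step now has a barrier of 13.7 kcal/mol above the separated molecules, in electronic energy at M06-2X/def2-TZVP//B3LYP-D3(BJ)/def2-SVP in the gas phase. Beside it stands a reaction energy that comes to -45.3 kcal/mol between the separate, relaxed molecules of the two sides, in electronic energy at M06-2X/def2-TZVP//B3LYP-D3(BJ)/def2-SVP in the gas phase. And the shift for this level? In electronic energy in the gas phase, the change from B3LYP-D3(BJ)/def2-SVP to M06-2X/def2-TZVP//B3LYP-D3(BJ)/def2-SVP raises the barrier, counted from the separated molecules, by 7.3 kcal/mol.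

One more level remains. On the same geometries the step shows a barrier of 9.7 kcal/mol above the separated molecules, in electronic energy at PBE0-D3(BJ)/def2-TZVP//B3LYP-D3(BJ)/def2-SVP in the gas phase. With it comes a reaction energy that comes to -50.5 kcal/mol between the separate, relaxed molecules of the two sides, in electronic energy at PBE0-D3(BJ)/def2-TZVP//B3LYP-D3(BJ)/def2-SVP in the gas phase. What is the shift here? In electronic energy in the gas phase, the change from B3LYP-D3(BJ)/def2-SVP to PBE0-D3(BJ)/def2-TZVP//B3LYP-D3(BJ)/def2-SVP raises the barrier, counted from the separated molecules, by 3.3 kcal/mol.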